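`N#[C:5][N:7](O)[CH:2]=[O:3]`

The ring to keep an eye on has four atoms, C5, N7, C2 and O3, and it belongs to the saddle point of this step: `N#[C:5][N:7](O)[CH:2]=[O:3]>>N#[C:5][O:3]/[CH:2]=[N:7]/O`. Reading the drawing like any other scheme, the reactant carries three groups on N7: a cyano group through C5, a hydroxyl group, and a formyl group through C2. In the product, C5 is bonded to O3, and N7 keeps its hydroxyl group. Nothing is added or lost, and the two drawn molecules are isomers.

The bookkeeping is short. C5-O3 forms. N7-C5 breaks. N7-C2 rises to a double bond, and C2-O3 drops to a single bond. The cyano group has changed its home from nitrogen to oxygen, and the carbon between them now holds its double bond to nitrogen.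

Anyone planning around a step like this wants a number for the climb, and that number comes with a level attached. The saddle point and the minima on both sides were optimised at B3LYP-D3(BJ)/def2-SVP. The level is B3LYP-D3(BJ)/def2-SVP in the gas phase and the energies are given in electronic energy, unless something else is named; a barrier is counted from the minimum at the reactant end of the path. Every other level in this text is a single point on those optimised structures. Two questions are open. What does going to each of the other levels do to the barrier? And what is the barrier at each level?

Take the changes of level one at a time. Going from B3LYP-D3(BJ)/def2-SVP to M06-2X/def2-TZVP//B3LYP-D3(BJ)/def2-SVP, in electronic energy in the gas phase, moves the barrier, counted from the minimum at the reactant end of the path, by 0.7 kcal/mol, which counts as about the same. Now the remaining level. Going from B3LYP-D3(BJ)/def2-SVP to ωB97M-V/def2-TZVP//B3LYP-D3(BJ)/def2-SVP, in electronic energy in the gas phase, lowers the barrier, counted from the minimum at the reactant end of the path, by 1.8 kcal/mol.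

Next come the barriers themselves, in the same order of levels, with the level of the geometry at the head of the list. In the calculation, the barrier in electronic energy above the minimum at the reactant end of the path in the gas phase, always with the saddle point and the minima on both sides as optimised at B3LYP-D3(BJ)/def2-SVP, comes to 56.5 kcal/mol at B3LYP-D3(BJ)/def2-SVP, 55.8 kcal/mol at M06-2X/def2-TZVP and 54.7 kcal/mol at ωB97M-V/def2-TZVP.

That leaves the two ends of the path, reactant and product, and the question of what separates them at each level. The calculation arrives at a reaction energy in electronic energy between the minima at the two ends of the path at B3LYP-D3(BJ)/def2-SVP in the gas phase that comes to 15.5 kcal/mol. Beside it stands a reaction energy in electronic energy between the minima at the two ends of the path at M06-2X/def2-TZVP//B3LYP-D3(BJ)/def2-SVP in the gas phase that comes to 12.3 kcal/mol. The third figure is a reaction energy in electronic energy between the minima at the two ends of the path at ωB97M-V/def2-TZVP//B3LYP-D3(BJ)/def2-SVP in the gas phase that comes to 13.6 kcal/mol.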